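I begin with what the forecaster could see. It saw the structures, the bonds that change, the level and the medium. It saw no number of the calculation. So I read the structures as it could, and I commit to each step before I go on.

The step as drawn: `COC(=O)[CH:5]=[N+:1]=[N-:8].CCO[C:2]#[CH:9]>>CCO[C:2]1=[CH:9][C@@H:5](C(=O)OC)[N:1]=[N:8]1`. The step drawn here, read from left to right, is a 1,3-dipolar cycloaddition of a diazo compound to an alkyne. Next, the two molecules: partner A is `COC(=O)[CH:5]=[N+:1]=[N-:8]`, which bears N1, C5 and N8, and partner B is `[CH:9]#[C:2]OCC`, which bears C2 and C9.

I read the left side. N1 stands in the middle of partner A and bears the formal plus charge. N8 is the end that bears the formal minus charge. C5 is the other end, and it bears the ester group and one hydrogen. Partner B has a triple bond between C2 and C9. C2 bears the ethoxy group and C9 bears a hydrogen.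

I read the right side. Two bonds form, C5-C9 and N8-C2. The ring in the product holds five atoms: C5, C9, C2, N8 and N1. C5-N1 drops to a single bond. The triple bond C9-C2 becomes a double bond.

Now the forecaster's reasoning. The forecaster reasoned that the ester group on C5 would pull density out of the dipole. It reasoned that the ethoxy group on C2 would push density into the alkyne and concentrate the highest occupied orbital on C9. The forecaster concluded that the interaction between C5 and C9 would be the strongest one. It expected C5-C9 to be the shorter forming bond at the transition state, with N8-C2 stretched well beyond it. It expected both forming bonds to be still long, and the transition state to come early on the path. The forecaster argued that bending both partners would cost energy, and that the polarized interaction would compensate. It guessed one figure for the barrier above the complex of the two partners.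

Now to the calculation. Along the path the bonds change in one stage. The saddle point between the two ends has a single imaginary frequency of 507i cm-1.

I take the new carbon-carbon bond. The optimised structure has C5-C9 measuring 2.21 Å at the transition state. The forecast of 2.20 Å for C5-C9 is 0.01 Å shorter than the calculated value and counts as a hit.

Now the new nitrogen-carbon bond. Here the calculation has N8-C2 measuring 2.38 Å. The forecast of 2.70 Å for N8-C2 is 0.32 Å longer than the calculated value.

For scale, I look at the other end of the path, with C5-C9 measuring 1.49 Å at the product end of the path and N8-C2 measuring 1.43 Å.

What does the motion through the saddle point do? C5-C9 makes up 61% of the stretching of the two forming bonds in the imaginary mode, and N8-C2 makes up 39% of the stretching of the two forming bonds in the imaginary mode.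

I need bond orders now. The bond orders are of Wiberg's kind, in the IAO basis and the charges are IAO charges, at B3LYP-D3(BJ)/def2-SVP. The bonds already present in the partners come in with a C5-N1 bond order of 1.27 at the transition state, a C9-C2 bond order of 2.41 and an N1-N8 bond order of 2.29. The forming bonds stand at a C5-C9 bond order of 0.31 and an N8-C2 bond order of 0.24.

How far have those two come? C5-C9 has covered 30% of the way to its product bond order, and N8-C2 has covered 22% of the way to its product bond order. The two forming bonds have made 26% of their change in bond order on average. The blind forecast that the transition state would be early holds: the transition state is early.

That settles the geometry. I turn to the energy, and I fix the convention. Unless something else is named, barriers are counted from the complex of the two partners and given in electronic energy, in the gas phase, at ωB97M-V/def2-TZVP//B3LYP-D3(BJ)/def2-SVP.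

What does bending the partners cost? The electronic distortion energy of partner A at B3LYP-D3(BJ)/def2-SVP in the gas phase, 19.6 kcal/mol, is larger than that of partner B, 11.9 kcal/mol. I set that cost beside the attraction between the partners. The 19.6 kcal/mol of electronic energy to distort partner A, the 11.9 kcal/mol of electronic energy to distort partner B and the electronic interaction energy of -16.1 kcal/mol between them add up to the barrier of 15.4 kcal/mol in electronic energy above the separated molecules at B3LYP-D3(BJ)/def2-SVP in the gas phase.

Now the step as a whole, from end to end. It comes with a reaction energy of -52.1 kcal/mol between the minima at the two ends of the path, in electronic energy at ωB97M-V/def2-TZVP//B3LYP-D3(BJ)/def2-SVP in the gas phase.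

One height remains, and I commit to it here. The calculation arrives at a barrier that comes to 25.3 kcal/mol above the complex of the two partners, in electronic energy at ωB97M-V/def2-TZVP//B3LYP-D3(BJ)/def2-SVP in the gas phase. The blind forecast of 17.5 kcal/mol for the barrier in electronic energy above the complex of the two partners at ωB97M-V/def2-TZVP//B3LYP-D3(BJ)/def2-SVP in the gas phase lies 7.8 kcal/mol under the calculated value.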